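`O=[N+]([O-])c1cccc([N:8]=[N+:5]=[N-:6])c1.O=C1OC[CH:9]=[CH:4]1`

Both reactions start from the same ring partner, `O=C1OC[CH:9]=[CH:4]1`, a five-membered cyclic ester whose carbon-carbon double bond joins C4 to C9, and both bring to it the same chain of three nitrogens, N8, N5 and N6. C4 is bonded to the carbonyl carbon, and C9 to the ring methylene. The two azides are `O=[N+]([O-])c1cccc([N:8]=[N+:5]=[N-:6])c1` and `CS(=O)(=O)[N:8]=[N+:5]=[N-:6]`, and the reactions as drawn are `O=[N+]([O-])c1cccc([N:8]=[N+:5]=[N-:6])c1.O=C1OC[CH:9]=[CH:4]1>>O=C1OC[C@@H:9]2[N:6]=[N:5][N:8](c3cccc([N+](=O)[O-])c3)[C@H:4]12` and `CS(=O)(=O)[N:8]=[N+:5]=[N-:6].O=C1OC[CH:9]=[CH:4]1>>CS(=O)(=O)[N:8]1[N:5]=[N:6][C@@H:9]2COC(=O)[C@H:4]12`.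

In each reaction two bonds form, N8-C4 and N6-C9. C4-C9 drops to a single bond, N8-N5 drops to a single bond, and a new five-membered ring of N8, N5, N6, C9 and C4 closes onto the ester ring.

One thing differs: the group on N8. In the 3-nitrophenyl member, N8 carries a benzene ring with a nitro group meta to N8. In the methylsulfonyl member, N8 carries a sulfur atom bearing two oxygens and a methyl group. The change sits directly on an atom that gains a bond, at one end of the chain, while N6 at the opposite end has no substituent in either reaction. What does this change do to the barrier? Does it touch the bond at N8 and the bond at N6 alike? Where does each step end?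

Unless the sentence names something else, read every energy as electronic energy at ωB97M-V/def2-TZVP on geometries from B3LYP-D3(BJ)/def2-SVP in the gas phase and every barrier as measured from the separated molecules. In the calculation, from the methylsulfonyl member to the 3-nitrophenyl member the barrier in electronic energy above the separated molecules at ωB97M-V/def2-TZVP//B3LYP-D3(BJ)/def2-SVP in the gas phase goes down by 1.7 kcal/mol, from 21.2 kcal/mol to 19.5 kcal/mol.

The transition states come next. Bond orders are Wiberg bond orders in the IAO basis, at B3LYP-D3(BJ)/def2-SVP. The varied group stands on N8. The bond to ask about is then N8-C4: how much of its change in bond order has it made in each member? How much has N6-C9, at the opposite end of the chain, made, and how evenly do the two bonds change? The two members are about the same in the mean share of their change in bond order that the two forming bonds have made, the share of its change in bond order that N8-C4 has made, the share of its change in bond order that N6-C9 has made and the synchronicity, all at the transition state. As for the position on the path, the transition state is early in both members.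

The remaining question concerns the two products. At the end of the step, the reaction energy in electronic energy between the separate, relaxed molecules of the two sides at ωB97M-V/def2-TZVP//B3LYP-D3(BJ)/def2-SVP in the gas phase for the methylsulfonyl member, -23.9 kcal/mol, is higher than that for the 3-nitrophenyl member, -25.5 kcal/mol. Turning once more to the barriers, the barrier in electronic energy above the separated molecules at B3LYP-D3(BJ)/def2-SVP in the gas phase for the methylsulfonyl member, 12.4 kcal/mol, and that for the 3-nitrophenyl member, 12.2 kcal/mol, are about the same.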